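Which bonds have to be made and broken in `C[BH-:6](C)[N+:2](C1CC1)=[CH2:7]>>C[B:6](C)[N:2](C1CC1)[CH3:7]`? H6-C7 forms and B6-H6 breaks.

The step drawn here, read from left to right, is a hydride shift from boron to carbon in the Lewis adduct of a borane and an imine. The step starts from the Lewis adduct of the borane and the imine, and the B-N bond stays; the saddle point and the path are computed here for that adduct alone, in the gas phase.

What stands at the reacting atoms in the reactant? B6 bears the formal negative charge, two methyl groups and H6, and it is bonded to N2. N2 bears the formal positive charge and a cyclopropyl group. A double bond joins N2 to C7, a methylene end with two hydrogens of its own.

What is new in the product, `C[B:6](C)[N:2]([CH3:7])C1CC1`? C7-N2 drops to a single bond, and C7, now bearing the former H6, is a methyl group on N2. B6 is left with three bonds, to its two methyl groups and to N2, and the molecule carries no formal charges.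

In this class one molecule passes through the saddle point; its barriers here are measured from the reactant at its lowest located minimum, at B3LYP-D3(BJ)/def2-SVP, gas phase, on that level's own geometries and harmonic frequencies. The zero-point energy is the vibrational energy left at absolute zero; the saddle point's share less the starting point's is added to the electronic barrier. The correction of -1.4 kcal/mol carries this step's electronic barrier, 27.7 kcal/mol, to the barrier with zero-point energy, 26.3 kcal/mol. Four in five corrections among 108 counted steps of this class fall between -1.7 kcal/mol and -0.9 kcal/mol; the median is -1.4 kcal/mol; the step told here lies inside that range. With 1.4 kcal/mol taken off, the electronic barrier met the barrier with zero-point energy within 0.5 kcal/mol in at least four of five counted steps; the same serves for a further step of the class. On this step the rule predicts 26.3 kcal/mol, the calculation finds 26.3 kcal/mol, 0.0 kcal/mol away, inside the margin.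

How often such an estimate holds was counted on some computed cases of the class; for further cases it may hold less often.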